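A: Look at `C[C@H:6]1[CH:7]=[C:5](c2ccc(C#N)cc2)[CH2:1][S:2]1(=O)=O>>C/[CH:6]=[CH:7]/[C:5](c1ccc(C#N)cc1)=[CH2:1].O=[S:2]=O`. C6-S2 breaks and C1-S2 breaks, and the sulfur leaves as `O=S=O`. In the same step C6-C7 rises to a double bond, C5-C1 rises to a double bond and C7-C5 drops to a single bond.

B: And the second reaction?

A: It is the same ring opening, starting from `C[C@@H:6]1[CH:7]=[C:5](O[Si](C)(C)C)[CH2:1][S:2]1(=O)=O`. One thing is changed: the group on C5 is 4-cyanophenyl in the drawing above and trimethylsiloxy here.

B: Where does that group sit relative to the reacting atoms?

A: C5 has no bond to sulfur, on either side of the arrow. It is joined to C1, which loses a bond, and C7 stands between C5 and C6.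

B: Then the questions are plain. What does swapping the group on C5 do to the barrier? How do the two breaking bonds stand in each member at the transition state? What happens on C1, the neighbour of the group?

A: Barrier to begin with: unless something else is named, barriers are counted from the reactant at its lowest located minimum and given in electronic energy, in the gas phase, at ωB97M-V/def2-TZVP//B3LYP-D3(BJ)/def2-SVP. The calculation has it that from the trimethylsiloxy member to the 4-cyanophenyl member the barrier in electronic energy above the reactant at its lowest located minimum at ωB97M-V/def2-TZVP//B3LYP-D3(BJ)/def2-SVP in the gas phase goes up by 2.7 kcal/mol, from 29.4 kcal/mol to 32.1 kcal/mol.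

B: Now the transition states. What do bond orders and charges stand for here?

A: For both, the charges are IAO charges and the bond orders are of Wiberg's kind, in the IAO basis, at B3LYP-D3(BJ)/def2-SVP.

B: The group is bonded to the neighbour of C1, so take C1-S2 and its partner C6-S2 as a pair. How do they stand in the trimethylsiloxy member?

A: There, C6-S2 is further along than C1-S2 at the transition state of the trimethylsiloxy member.

B: And with the aryl group on C5?

A: Here, C6-S2 is further along than C1-S2 at the transition state of the 4-cyanophenyl member. Across the pair, the two members are about the same in the share of its change in bond order that C6-S2 has made, the share of its change in bond order that C1-S2 has made, the charge on C6 and the charge on S2, all at the transition state.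

B: Where on the path does the saddle point lie, and where does the step end?

A: On the first count, the transition state is central in both members. On the second, the reaction energy in electronic energy between the separate, relaxed molecules of the two sides at ωB97M-V/def2-TZVP//B3LYP-D3(BJ)/def2-SVP in the gas phase for the trimethylsiloxy member, 16.6 kcal/mol, and that for the 4-cyanophenyl member, 17.3 kcal/mol, are about the same.

B: That leaves C1 itself. What charge does it carry in each member?

A: In the optimised structures, the charge on C1 at the transition state of the trimethylsiloxy member, -0.41 e, is more negative than that at the transition state of the 4-cyanophenyl member, -0.37 e.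

B: Does the charge on C1 go along with the barrier in this pair?

A: In this pair the lower barrier in electronic energy above the reactant at its lowest located minimum at ωB97M-V/def2-TZVP//B3LYP-D3(BJ)/def2-SVP in the gas phase goes with the more negative charge on C1 at the transition state.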